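`[CH:6]#[N+:9][NH-:1].COC(OC)[CH:4]=[CH2:8]`

Bonds to make: C6-C8 and N1-C4, in `[CH:6]#[N+:9][NH-:1].COC(OC)[CH:4]=[CH2:8]>>COC(OC)[C@H:4]1[NH:1][N:9]=[CH:6][CH2:8]1`.

The step drawn here, read from left to right, is a 1,3-dipolar cycloaddition of a nitrile imine to an alkene.

Left side, first molecule: `[CH:6]#[N+:9][NH-:1]`, an open chain of three heavy atoms, C6, N9 and N1. C6 is a terminal carbon with one hydrogen, triple-bonded to N9. N9 carries a formal plus charge; N1, at the other end of the chain, carries a formal minus charge and one hydrogen. Left side, second molecule: `COC(OC)[CH:4]=[CH2:8]`, a terminal alkene with C4 double-bonded to C8. C8 is the methylene end. The substituent on C4 is a carbon bearing two methoxy groups.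

Right side: a single molecule, `COC(OC)[C@H:4]1[NH:1][N:9]=[CH:6][CH2:8]1`, a five-membered ring with its atoms in the order C4, N1, N9, C6, C8, and no formal charges drawn. The ends pair up like this: the methylene end C8 goes to C6, and the substituted C4 goes to N1. No drawn bond is lost outright. C6-N9 drops to a double bond, and C8-C4 drops to a single bond. C4 is a stereocentre in the drawn product, with one configuration shown.

A single level serves throughout, B3LYP-D3(BJ)/def2-SVP in the gas phase, for geometries and harmonic frequencies too; in this class two molecules become one; both reaction energies are differences between the separate, relaxed molecules of the two sides, product side less reactant side. The electronic reaction energy of this step, -68.2 kcal/mol, becomes -61.7 kcal/mol with zero-point energy: the correction amounts to +6.5 kcal/mol. Every vibration keeps some energy even at absolute zero, its zero-point energy; two molecules end as one, so free motion has turned into further vibrations, and the product side holds more zero-point energy. Leaving the class aside and counting all 22,029 computed steps in which two molecules become one, none larger than 28 non-hydrogen atoms, around a median of +4.5 kcal/mol, four in five of the corrections lie from +3.4 kcal/mol to +5.6 kcal/mol; without a class to go by, the estimate is the electronic reaction energy plus 4.5 kcal/mol, give or take 1.1 kcal/mol. That margin comes from the classes counted, most of them cycloadditions, and holds less often outside them. +5.7 kcal/mol is the median correction of 324 counted steps of this one class; four in five of them lie from +4.5 kcal/mol to +6.3 kcal/mol; the step told here stands over that range. The reaction energy with zero-point energy of a further step of this class is estimated by its electronic reaction energy plus 5.7 kcal/mol, the margin being 1.2 kcal/mol, as far as that range reaches from the median; what the margin covers is the correction's spread, not the error of a reaction energy. Here the rule by the count of molecules yields -63.7 kcal/mol and the calculation -61.7 kcal/mol: a gap of 2.0 kcal/mol, outside that rule's margin of 1.1 kcal/mol. The class's rule on this step: -68.2 kcal/mol plus 5.7 kcal/mol gives -62.5 kcal/mol, 0.8 kcal/mol from the computed -61.7 kcal/mol, inside the class's margin of 1.2 kcal/mol; the nearer estimate is the class's; a step beyond the end of the class's range that lies nearer the median can still lie inside the class's margin, which is that range's longer side.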